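In `COC(=O)[C:8](C(C)=O)=[N+:7]=[N-:3].C/[CH:5]=[CH:6]\[N+](=O)[O-]>>COC(=O)[C@:8]1(C(C)=O)[N:7]=[N:3][C@H:6]([N+](=O)[O-])[C@@H:5]1C` the diazo carbon C8 carries an ester group and an acetyl group, and N7 joins it to the terminal nitrogen N3. On the alkene partner, C5 bears a methyl group and C6 bears a nitro group. C8-C5 and N3-C6 are the two bonds that form, and C5-C6 and C8-N7 each drop to a single bond. The product as drawn holds a ring of five atoms: C8, N7, N3, C6 and C5.

As drawn, from left to right, this step is a 1,3-dipolar cycloaddition of a diazo compound to an alkene.

The forecaster reasoned that the ester and acetyl groups would delocalize the lone pair density of C8 and blunt its nucleophilicity. It expected a weaker electronic match with the electron-poor alkene as a result. The quaternary centre forming at C8 was expected to work against a low barrier as well. The forecaster judged the conversion of pi bonds into sigma bonds to be a strong driving force, but it expected the lost conjugation between the diazo group and its two carbonyl groups to take back part of that gain.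

How high, then, is this step? The answer depends on how the count is set up, and one saddle point can be quoted as several different numbers. To begin with a single convention, here the level is ωB97M-V/def2-TZVP//B3LYP-D3(BJ)/def2-SVP in the gas phase, energies are told in electronic energy and a barrier is measured from the separated molecules, save where something else is named. The calculation finds a barrier that comes to 21.8 kcal/mol above the separated molecules, in electronic energy at ωB97M-V/def2-TZVP//B3LYP-D3(BJ)/def2-SVP in the gas phase.

The blind forecast of 22.0 kcal/mol for the barrier in electronic energy above the separated molecules at ωB97M-V/def2-TZVP//B3LYP-D3(BJ)/def2-SVP in the gas phase turned out 0.2 kcal/mol too high, which counts as a hit.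

A second starting point is available for the same saddle point, the minimum that the two partners form before they react. From there the climb is a barrier that comes to 29.7 kcal/mol above the complex of the two partners, in electronic energy at ωB97M-V/def2-TZVP//B3LYP-D3(BJ)/def2-SVP in the gas phase. Counted from the complex of the two partners the barrier in electronic energy at B3LYP-D3(BJ)/def2-SVP in the gas phase is 10.8 kcal/mol higher than counted from the separated molecules. The depth of the complex is no sharp number here: in a double-zeta basis close partners borrow each other's basis functions, and that lowers both the complex and the transition state by a few kcal/mol against the separated molecules.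

The next setting to vary is the level of theory, with the geometries kept as they are. Side by side, the barrier in electronic energy above the separated molecules in the gas phase, always with the saddle point and the minima on both sides as optimised at B3LYP-D3(BJ)/def2-SVP, comes to 16.8 kcal/mol at B3LYP-D3(BJ)/def2-SVP, 20.5 kcal/mol at M06-2X/6-311+G(d,p), 16.0 kcal/mol at PBE0-D3(BJ)/def2-SVP and 21.8 kcal/mol at ωB97M-V/def2-TZVP. Taking the level of the geometries as the reference, from B3LYP-D3(BJ)/def2-SVP to M06-2X/6-311+G(d,p)//B3LYP-D3(BJ)/def2-SVP the barrier, counted from the separated molecules, rises by 3.7 kcal/mol; both barriers are in electronic energy in the gas phase. From B3LYP-D3(BJ)/def2-SVP to PBE0-D3(BJ)/def2-SVP//B3LYP-D3(BJ)/def2-SVP the barrier, counted from the separated molecules, moves by 0.8 kcal/mol: the two values count as about the same; both barriers are in electronic energy in the gas phase.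

There remains the place where the step leads. The step ends with a -21.6 kcal/mol reaction energy between the separate, relaxed molecules of the two sides, in electronic energy at ωB97M-V/def2-TZVP//B3LYP-D3(BJ)/def2-SVP in the gas phase. The blind forecast of -28.0 kcal/mol for the reaction energy in electronic energy between the separate, relaxed molecules of the two sides at ωB97M-V/def2-TZVP//B3LYP-D3(BJ)/def2-SVP in the gas phase turned out 6.4 kcal/mol too low. The path has a -13.7 kcal/mol reaction energy between the minima at the two ends of the path, in electronic energy at ωB97M-V/def2-TZVP//B3LYP-D3(BJ)/def2-SVP in the gas phase. It also has a -5.5 kcal/mol reaction energy between the minima at the two ends of the path, in electronic energy at B3LYP-D3(BJ)/def2-SVP in the gas phase.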